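As drawn, the reactant `[H]/[N:7]=[C:6](\N)[CH:8](N)[C:4](=O)O` has a saturated carbon, C8, that carries three groups: an amino group, the carboxyl carbon C4, and the amidine carbon C6. C6 in turn bears an amino group and is doubly bonded to the imine nitrogen N7, which carries one hydrogen. In the product `N/[C:6]([NH:7][C:4](=O)O)=[CH:8]/N` the carboxyl group sits on N7. The bond C4-N7 forms and the bond C8-C4 breaks. In the drawn structures C8-C6 rises to a double bond, and C6-N7 drops to a single bond. The reacting atoms C4, C8, C6 and N7 make up a ring of four atoms at the transition state.

From these structures alone, a forecaster reasoned as follows. The forecaster pictured the lone pair on N7 as directed toward C4, and it thought the carboxyl carbon a fair electrophile. It reasoned that negative character developing on C8 would be spread into the amidine and supported by the neighbouring amino group. The nitrogen was therefore expected to start bonding to C4 while the old carbon-carbon bond was still intact, and cleavage was expected only once the new bond had largely been made. The forecaster concluded that an addition phase would be succeeded by a cleavage phase, so that the path would run in two stages. The forecaster argued that the four-membered arrangement and the loss of amidine conjugation should cost energy, but that the electrophilic carbonyl and the stabilised departing carbon should keep the cost under that of an unassisted alkyl shift. The forecaster judged that bond making and bond breaking would both be in progress at the saddle and that the overall energy change would be limited, so the saddle was expected to be central.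

Two conventions are needed for following the path: what follows is electronic energy at B3LYP-D3(BJ)/def2-SVP in the gas phase wherever nothing else is named, with each barrier counted from the minimum at the reactant end of the path, and by bond order is meant the Wiberg bond order in the IAO basis. The place to look is the pair of distances from C4, one to N7 and one to C8, at the start of the stretch in which the bonds change. 2% into the stretch of the path in which the bonds change, the electronic energy at B3LYP-D3(BJ)/def2-SVP in the gas phase stands at 29.2 kcal/mol above the minimum at the reactant end of the path; C4-N7 is 2.21 Å long (bond order 0.07), C8-C4 is 1.62 Å long (0.86). The same two contacts are then inspected at the top of the profile. 54% into that stretch the energy stands at 64.7 kcal/mol; C4-N7 is 1.64 Å long (bond order 0.64), C8-C4 is 2.08 Å long (0.44).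

This top point is the saddle, and the climb to it comes out as a 64.7 kcal/mol barrier in electronic energy above the minimum at the reactant end of the path at B3LYP-D3(BJ)/def2-SVP in the gas phase. A single-point refinement on the same geometry gives a 66.3 kcal/mol barrier in electronic energy above the minimum at the reactant end of the path at ωB97M-V/def2-TZVP//B3LYP-D3(BJ)/def2-SVP in the gas phase. On the height of the barrier, the blind forecast of 37.0 kcal/mol for the barrier in electronic energy above the minimum at the reactant end of the path at B3LYP-D3(BJ)/def2-SVP in the gas phase came out 27.7 kcal/mol too low. As to where the saddle sits, the blind forecast that the transition state would be central holds: judged by how far the bond changes have come, the transition state is central. The forecast that the path would run in two stages does not hold: the path runs in one stage. Regarding the sequence of the two bond changes, the forecast that C4-N7 would change before C8-C4 along the path has the numbers leaning in its favour: the bond orders at the saddle put C4-N7 ahead, though the lead is not wide enough on every measure for a firm call.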